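Which bonds have to be made and broken, and between which atoms, in this step: `COC(=O)C[C:4]#[C:1][CH2:2][O:8][S@:9](C)=O>>COC(=O)C[C:4](=[C:1]=[CH2:2])[S@@:9](C)(=O)=[O:8]`?

As drawn, from left to right, this step is a [2,3] rearrangement of a propargyl sulfinate to an allenyl sulfone.

The bond to make is C4-S9, and the bond to break is C2-O8. Start with the left side. The reactant is an open chain: a methyl ester group, a methylene carbon, then C4 and C1 joined by a triple bond, then the methylene carbon C2. C2 carries O8, and O8 is singly bonded to the sulfur atom S9. S9 has three drawn partners on this side: O8, a methyl group and a doubly bonded oxygen. C4 has two partners here, C1 and the methylene carbon of the ester arm.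

Now the right side. The product is an allene, with C2 as its terminal methylene, C1 in the middle and C4 at the substituted end. C4 bears the methylene carbon of the ester arm and S9. S9 is the centre of a sulfone, and it holds four partners: C4, the methyl group, the other oxygen and O8. C1-C2 rises to a double bond, and O8-S9 rises to a double bond. C4-C1, a triple bond in the reactant, is a double bond in the product.

Both levels are run on one set of geometries, from B3LYP-D3(BJ)/def2-SVP; each reaction energy is taken between the reactant and the product, each at its lowest located minimum; electronic energies in the gas phase are used throughout. This step's reaction energy reads -10.8 kcal/mol at M06-2X/def2-TZVP and -14.0 kcal/mol at ωB97M-V/def2-TZVP: a shift of -3.2 kcal/mol. Within the class, over 78 counted steps, the shift has a median of -3.1 kcal/mol, eight of ten from -3.6 kcal/mol to -2.5 kcal/mol; this step, one of those counted, lies inside that span. For a further step in this class, take 3.1 kcal/mol off the value at M06-2X/def2-TZVP, and the result estimates that step's reaction energy at ωB97M-V/def2-TZVP, give or take 0.6 kcal/mol, that span's farthest reach from its median; the margin is on the shift between the two levels alone, not on how accurate either level is. On this step: -10.8 kcal/mol less 3.1 kcal/mol gives -13.9 kcal/mol; at ωB97M-V/def2-TZVP the calculation gives -14.0 kcal/mol; the difference, 0.1 kcal/mol, is inside the margin.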